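`c1ccc([C:3]2=[CH:5][C@H:9]3O[C@@H:8]2[CH:2]=[CH:7]3)nc1`

This case begins with a bridged bicyclic skeleton that carries few substituents. C3 bears a pyridine ring, attached through the ring carbon next to the ring nitrogen, and it is doubly bonded to C5, which bears a single hydrogen and no other group. C8 and C9 are the two bridgehead carbons; each bears one hydrogen, and the oxygen bridge joins them. C8 is bonded to C3 and C9 to C5, while the remaining two-carbon link, C2 and C7, carries the second double bond of the skeleton. The pyridine ring therefore stands one bond away from the bridgehead C8, whereas the side around C5 and C9 carries hydrogens alone.

The step as drawn is `c1ccc([C:3]2=[CH:5][C@H:9]3O[C@@H:8]2[CH:2]=[CH:7]3)nc1>>o1[cH:8][cH:2][cH:7][cH:9]1.c1ccc([C:3]#[CH:5])nc1`. As drawn, from left to right, this step is a retro-Diels-Alder loss of an alkyne from a 7-oxanorbornadiene to a furan. Two bonds break, C8-C3 and C9-C5. C5-C3 is a double bond on the left of the scheme and a triple bond on the right, in `C#Cc1ccccn1`, and the ring with the oxygen comes away as `c1ccoc1`.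

A reader of the structures would look first to the furan ring for what drives this cleavage. The forecaster reasoned that the stabilisation gained in furan would make this cleavage easier than an all-carbon one, and it guessed a figure for the electronic barrier on those grounds. The forecaster argued that the pyridine ring would delocalize partial charge or radical character at C3, whereas C5 would have no such help. It expected C8-C3 to lengthen ahead of C9-C5 along the path. The forecaster reasoned that the stabilisation of furan would be available only once both bonds were largely gone, and it concluded that the transition state should be central. It expected one transition state and no intermediate, and it concluded that the path would run in one stage.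

Four matters are open at this point: the height of the climb, the sequence of the two bond changes, the place of the transition state on the path, and the form of the path. To follow them, the path is read from its reactant end, and the terms of that reading come first. What follows is electronic energy at B3LYP-D3(BJ)/def2-SVP in the gas phase wherever nothing else is named, with each barrier counted from the minimum at the reactant end of the path. The bond orders are of Wiberg's kind, in the IAO basis and the charges are IAO charges.

The two bonds to look at throughout are C8-C3 and C9-C5, the links that tie C3 and C5 to the bridgeheads. The first place to examine them is close to the start of the stretch in which they change. 1% into the stretch of the path in which the bonds change, the electronic energy at B3LYP-D3(BJ)/def2-SVP in the gas phase stands at 6.6 kcal/mol above the minimum at the reactant end of the path; C8-C3 is 1.62 Å long (bond order 0.90), C9-C5 is 1.66 Å long (0.91).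

The next place to look at is the saddle point of the path. Where does it stand? The transition state comes at 49% of the stretch of the path in which the bonds change. And how high is it? The climb to it comes out as a barrier in electronic energy above the minimum at the reactant end of the path at B3LYP-D3(BJ)/def2-SVP in the gas phase that comes to 35.9 kcal/mol. Beside this stands a barrier in electronic energy above the minimum at the reactant end of the path at ωB97M-V/def2-TZVP//B3LYP-D3(BJ)/def2-SVP in the gas phase that comes to 41.4 kcal/mol. On the height of the climb, the blind forecast of 30.0 kcal/mol for the barrier in electronic energy above the minimum at the reactant end of the path at B3LYP-D3(BJ)/def2-SVP in the gas phase was 5.9 kcal/mol too low.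

What do the two bonds look like at the top? 49% into the stretch of the path in which the bonds change, the electronic energy at B3LYP-D3(BJ)/def2-SVP in the gas phase stands at 35.9 kcal/mol above the minimum at the reactant end of the path; C8-C3 is 2.12 Å long (bond order 0.39), C9-C5 is 2.19 Å long (0.38). Turning to the place of this saddle point on the path, the blind forecast that the transition state would be central does not hold: judged by how far the bond changes have come, the transition state is late.

What of the sequence in which C8-C3 and C9-C5 change? C8-C3 reaches half of its change at 43% of the stretch of the path in which the bonds change, and C9-C5 reaches half of its change at 42% of that stretch. At the transition state, C9-C5 and C8-C3 are about equally far along. The blind forecast that C8-C3 would change before C9-C5 along the path stays open: the calculation does not settle it. The form of the path is a separate matter: the forecast that the path would run in one stage holds: along the path the bonds change in one stage.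

Beyond the saddle point, the same two bridgehead bonds are again the thing to look at, now at the far side of the stretch. 99% into the stretch of the path in which the bonds change, the electronic energy at B3LYP-D3(BJ)/def2-SVP in the gas phase stands at 22.1 kcal/mol above the minimum at the reactant end of the path; C8-C3 is 2.62 Å long (bond order 0.05), C9-C5 is 2.69 Å long (0.05). At 99% of that stretch the path is not yet at its end: the energy there lies 11.4 kcal/mol above the minimum at the product end of the path. The calculation finds a 10.7 kcal/mol reaction energy in electronic energy between the minima at the two ends of the path at B3LYP-D3(BJ)/def2-SVP in the gas phase.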